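The propyl member is drawn as `CCC[CH2:9][S:8][S@:2](C(C)(C)C)=[O:3]>>CCC[CH:9]=[S:8].CC(C)(C)[S:2][OH:3]`, and the 2-furyl member as `CC(C)(C)[S@:2](=[O:3])[S:8][CH2:9]c1ccco1>>CC(C)(C)[S:2][OH:3].c1coc([CH:9]=[S:8])c1`. Read from left to right, both reactions drawn here are of one class: each is a syn elimination of a thiosulfinate over five centres, giving a thiocarbonyl compound and a sulfenic acid.

Both reactants share one core: the sulfinyl sulfur S2 carries a tert-butyl group and the oxygen O3 and is joined to a second sulfur, S8, which is bonded in turn to the methylene carbon C9 bearing the hydrogen H9. In both reactions the H9-O3 bond forms, while the H9-C9 bond and the S8-S2 bond break. C9-S8 rises to a double bond, and S2-O3 drops to a single bond. At the transition state the reacting atoms H9, O3, S2, S8 and C9 form a ring of five atoms. The one group that is changed sits on C9, an atom that loses its bond to H9. In the propyl member this group is a straight chain of three carbons. In the 2-furyl member it is a five-membered furan ring, attached through the ring carbon next to the ring oxygen. One product is the same for both: the sulfenic acid, in which S2 bears the tert-butyl group and O3 bears the former H9. The other is a thioaldehyde, with the propyl chain or the furan ring on C9.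

Each structure is the one optimised at B3LYP-D3(BJ)/def2-SVP, whatever the level of its energy; two barriers that lie 1.0 kcal/mol or less apart count as too close to call; all barriers here are electronic energies in the gas phase; the zero of both barriers is the reactant at its lowest located minimum. At B3LYP/def2-SVP the barrier is 16.6 kcal/mol for the propyl member and 13.9 kcal/mol for the 2-furyl member: the two lie 2.7 kcal/mol apart, and the 2-furyl member has the lower barrier. The barriers at B3LYP-D3(BJ)/def2-SVP are 17.2 kcal/mol for the propyl member and 14.8 kcal/mol for the 2-furyl member; between the two lies a gap of 2.4 kcal/mol, the 2-furyl member being the lower. The propyl member's barrier moves by +0.6 kcal/mol from B3LYP/def2-SVP to B3LYP-D3(BJ)/def2-SVP, the 2-furyl member's by +0.9 kcal/mol: the gap (the 2-furyl member's barrier less the propyl member's) goes from -2.7 kcal/mol to -2.4 kcal/mol and so moves by 0.3 kcal/mol. For the 87 pairs counted in this class, which 71 reactions make up, 0.8 kcal/mol is the median size of a barrier's move and 0.4 kcal/mol that of a gap's; eight of ten gaps move by 0.8 kcal/mol or less; of the 33 pairs with a called gap at B3LYP/def2-SVP the order is the same at B3LYP-D3(BJ)/def2-SVP for 29, the other way round for none and too close to call for 4; this pair is among those counted. Should a further pair of this class come up, the gap at B3LYP-D3(BJ)/def2-SVP is usually found within 0.8 kcal/mol of the gap at B3LYP/def2-SVP; against a gap's 0.4 kcal/mol, a barrier's own median move is 0.8 kcal/mol: twice as much or more; the 0.8 kcal/mol comes from the spread of the gaps' moves and says nothing of the error of either level. Worked on this pair: a move of 0.3 kcal/mol, within the allowance of 0.8 kcal/mol; the order of the two holds, with the 2-furyl member the lower at B3LYP/def2-SVP as at B3LYP-D3(BJ)/def2-SVP.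

How often such an estimate holds was counted on some computed cases of the class; for further cases it may hold less often.

The def2-SVP basis is too small for the bonds of oxidised sulfur. With the geometries unchanged, a better level, ωB97M-V/def2-TZVP, gives barriers of 27.8 kcal/mol for the propyl member and 25.5 kcal/mol for the 2-furyl member.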